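In `CC(=O)OC[S:6]C.C1CC1[C:8](=[O:3])[O:2][OH:9]>>CC(=O)OC[S@:6](C)=[O:9].C1CC1[C:8]([OH:3])=[O:2]`, which bonds are made and broken, and what becomes of the barrier between two kinds of calculation?

Start with the bonds: S6-O9 and H9-O3 have to be made, and O9-H9 and O9-O2 have to be broken. The step drawn here, read from left to right, is an oxidation of a sulfide or thiophene at sulfur by a peracid.

Let us take the two molecules in turn. The sulfide is `CC(=O)OC[S:6]C`. Its sulfur, S6, carries two carbon groups and no oxygen. On one side stands a methyl group. On the other stands a methylene group, whose second bond goes to the single-bonded oxygen of an acetate ester. The ester group thus lies one carbon away from S6.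

The peracid is `C1CC1[C:8](=[O:3])[O:2][OH:9]`. A three-membered carbon ring is attached to C8. C8 also carries O3 as its carbonyl oxygen and O2 as a single-bonded oxygen. O2 is bonded to O9, the outer oxygen of the peroxide link, and O9 carries the acidic hydrogen H9. The ring on C8 and the ester group beyond the methylene hold none of the bonds that change.

Now read the right-hand side. The first product is `CC(=O)OC[S@:6](C)=[O:9]`, a sulfoxide: S6 now bears O9, drawn as a double bond, beside its methyl and methylene groups, and it is drawn with a defined configuration at sulfur. The second product is the carboxylic acid `[O:2]=[C:8]([OH:3])C1CC1`. There the former H9 stands on O3, C8-O3 drops to a single bond, and O2-C8 rises to a double bond.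

Both barriers are electronic energies in the gas phase, counted from the separated molecules, on geometries from B3LYP-D3(BJ)/def2-SVP. From M06-2X/def2-TZVP to ωB97M-V/def2-TZVP this step's barrier goes from 18.3 kcal/mol to 15.1 kcal/mol: by -3.2 kcal/mol. The class's own record, 56 steps computed alike: a median move of -3.1 kcal/mol, eight of ten from -3.6 kcal/mol to -2.9 kcal/mol: this step lies inside that span. What to allow for on a next step of this class computed alike: 0.5 kcal/mol around the barrier at M06-2X/def2-TZVP with the class's median added, as in eight of ten or more of these steps. For this step too the sum came within the allowance: 15.2 kcal/mol, 0.1 kcal/mol from its barrier at ωB97M-V/def2-TZVP.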